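`F[B:1](F)[CH2:5]/[CH:6]=[CH:3]/c1ccccn1`

Own notes, for later. Start with what sits where on the left-hand structure. B1 carries two fluorines and is bonded to C5, a methylene end. C5 is joined to C6, C6 is double-bonded to C3, and C3 carries a pyridine ring, attached through the ring carbon next to the nitrogen. The step as drawn, with labels on the reacting atoms:

`F[B:1](F)[CH2:5]/[CH:6]=[CH:3]/c1ccccn1>>F[B:1](F)[C@H:3](c1ccccn1)[CH:6]=[CH2:5]`

On the right-hand side, C3 holds B1, the ring and C6, and C6 is double-bonded to C5, now a vinyl end. So B1-C3 forms and B1-C5 breaks, while C5-C6 rises to a double bond and C6-C3 drops to a single bond. The step drawn here, read from left to right, is a 1,3-borotropic shift of an allylboron compound.

What would one guess from the drawing alone? The forecaster reasoned that the empty orbital on boron would reach across the allyl unit as the old bond loosens. It concluded that boron would make one slide through a single transition state, with no intermediate on the way. The forecaster expected the two bond changes to go together, neither leading the other. It argued that the lone pairs of the fluorines would blunt the Lewis acidity of boron, and that the conjugation between the double bond and the ring would be lost. The forecaster reasoned that both effects would raise the barrier. It expected the product to lie above the reactant and the transition state to be late.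

Now the calculation. Unless the sentence names something else, read every energy as electronic energy at B3LYP-D3(BJ)/def2-SVP in the gas phase and every barrier as measured from the minimum at the reactant end of the path. Charges are IAO charges and bond orders are Wiberg bond orders in the IAO basis.

Where does the transition state lie? 60% of the stretch of the path in which the bonds change lies before the transition state. Look there at the two bonds on B1, B1-C3 and B1-C5: 60% into the stretch of the path in which the bonds change, the electronic energy at B3LYP-D3(BJ)/def2-SVP in the gas phase stands at 31.0 kcal/mol above the minimum at the reactant end of the path; B1-C3 is 1.82 Å long (bond order 0.51), B1-C5 is 1.87 Å long (0.49). On how far the bonds have come at that point, the blind forecast that the transition state would be late does not hold: judged by how far the bond changes have come at the transition state, 53% on average (under 40% early, over 60% late), the transition state is central; the per cent of the stretch says where it lies on the way, which is another measure.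

How high is the climb? The calculation gives a barrier of 30.1 kcal/mol at ωB97M-V/def2-TZVP//B3LYP-D3(BJ)/def2-SVP in the gas phase, in electronic energy, above the minimum at the reactant end of the path, beside a barrier of 31.0 kcal/mol at B3LYP-D3(BJ)/def2-SVP in the gas phase, in electronic energy, above the minimum at the reactant end of the path. The blind forecast of 22.0 kcal/mol for the barrier in electronic energy above the minimum at the reactant end of the path at B3LYP-D3(BJ)/def2-SVP in the gas phase came out 9.0 kcal/mol too low.

Do B1-C3 and B1-C5 change together or one after the other? The blind forecast that the two bonds would change together along the path is left without a verdict here. Bond by bond, B1-C3 is half changed at 57% of the stretch of the path in which the bonds change, and B1-C5 is half changed at 59% of that stretch. Regarding the shape of the route, the blind forecast that the path would run in one stage holds: along the path the bonds change in one stage.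

Then B1-C3 and B1-C5 once more: 97% into the stretch of the path in which the bonds change, the electronic energy at B3LYP-D3(BJ)/def2-SVP in the gas phase stands at 15.7 kcal/mol above the minimum at the reactant end of the path; B1-C3 is 1.58 Å long (bond order 0.88), B1-C5 is 2.46 Å long (0.11). The path goes on beyond the point at 97% of that stretch: the energy there is still 8.8 kcal/mol above the minimum at the product end of the path. The step comes with a 6.9 kcal/mol reaction energy at B3LYP-D3(BJ)/def2-SVP in the gas phase, in electronic energy, between the minima at the two ends of the path.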